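Which bonds have to be made and broken in `C[N+:1](=[CH2:4])[CH-:2]/[CH:10]=[C:3](/C1CC1)[CH3:6]>>C[N:1]([CH3:4])/[CH:2]=[CH:10]\[C:3](C1CC1)=[CH2:6]`, and what barrier does this step have?

H6-C6 has to break and H6-C4 has to form. As drawn, from left to right, this step is a [1,6] shift of hydrogen from a methyl group, cis to the dipole on the far carbon of the vinyl group, to the methylene end of a vinyl azomethine ylide, giving an N-methyl-1-aminodiene.

Let us take the reactant one atom at a time. N1 carries the formal positive charge, a methyl group, a double bond to the methylene carbon C4 and a single bond to C2. C2 carries the formal negative charge and one hydrogen, and it is joined to C10. C10 has one hydrogen and a double bond to C3. C3 bears a cyclopropyl group and the methyl carbon C6, and H6 is one of the three hydrogens on C6. The chain C6, C3, C10, C2, N1, C4 has six atoms, and H6 passes from one end of it to the other.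

In the product, N1-C4 drops to a single bond, so C4 is a new methyl group and N1 is a neutral nitrogen bearing two methyl groups. C10-C2 rises to a double bond, C3-C10 drops to a single bond, and C6-C3 rises to a double bond, with C6 now a methylene end on C3. Neither formal charge remains.

Geometries from B3LYP-D3(BJ)/def2-SVP; on them electronic energies in the gas phase, barriers from the reactant at its lowest located minimum. This step's barrier is 5.4 kcal/mol at B3LYP-D3(BJ)/def2-SVP and 7.5 kcal/mol at B3LYP-D3(BJ)/def2-TZVP: it moves by +2.1 kcal/mol. Its class, 127 steps computed alike, has a median of +2.2 kcal/mol for that change, with eight of ten from +1.8 kcal/mol to +2.5 kcal/mol: this step lies inside that span. What carries over to a next step computed alike is the barrier at B3LYP-D3(BJ)/def2-SVP plus the class's median, with an allowance of 0.4 kcal/mol, as an estimate of the barrier at B3LYP-D3(BJ)/def2-TZVP: among the steps counted the allowance covered eight of ten or more. By themselves this step's two barriers differ by 2.1 kcal/mol; the median puts the sum at 7.6 kcal/mol, a distance of 0.1 kcal/mol: within the allowance. None of the 127 steps counted is this step.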